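Let us put the reactant on the board, `C[CH:5]1[CH:9](O)[CH:4]=[C:8]1N`, and read what hangs on the four ring carbons. C5 carries a methyl group and a hydrogen. C9 carries a hydroxyl group and a hydrogen. C8 carries an amino group and is drawn with a double bond to C4, which bears only a hydrogen. So we have a four-membered carbon ring with one double bond and a substituent on three of its four corners.

Now the product, `C/[CH:5]=[C:8](N)\[CH:4]=[CH:9]/O`. The ring is gone and the four carbons form an open chain. Comparing the two drawings, one bond has to go: C9-C5 breaks. Around it the double bonds are redrawn. C8-C5 rises to a double bond, C8-C4 drops to a single bond, and C9-C4 rises to a double bond. All four reacting atoms are ring atoms, so the transition state involves a ring of four atoms, the same four we began with.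

What would one make of this from the drawings alone? The forecaster reasoned that the hydroxyl oxygen, with its lone pair, should stabilise the carbon at which the bond dissolves. It thought that the amino group should feed electrons into the four-carbon array and so make the delocalised arrangement at the saddle point cheaper. The methyl group was expected to help a little as well. The forecaster argued that opening the small ring should leave the product well below the reactant, so that the saddle point should come early. On those grounds it expected a barrier below that of the unsubstituted ring, and it expected a breaking bond only moderately stretched.

We turn to the geometry. At the saddle point the calculation gives C9-C5 measuring 2.26 Å at the transition state. On that distance: the forecast of 2.12 Å for C9-C5 was 0.14 Å too short, which counts as a hit.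

How far has the bonding changed there? A word on definitions: the charges are IAO charges and the bond orders are of Wiberg's kind, in the IAO basis, at B3LYP-D3(BJ)/def2-SVP on the data set's geometries. For the breaking bond the calculation gives a C9-C5 bond order of 0.49 at the transition state, and C9-C5 stands at 51% of its change in bond order. The three bonds around it show a C8-C5 bond order of 1.26, a C8-C4 bond order of 1.43 and a C9-C4 bond order of 1.31. On where the saddle point lies between the two sides: this is a central transition state.

Do the two carbons of the breaking bond share its electrons evenly? The calculation gives a charge of -0.22 e on C5 at the transition state and a charge of 0.12 e on C9.

Now we need energies, and the convention comes with them: energies are given in electronic energy at B3LYP-D3/TZVP in the gas phase, unless something else is named, and a barrier is counted from the reactant as the data set optimised it on its own. The energies are the RGD1 data set's own, at B3LYP-D3/TZVP; the set assigned the saddle point to this reaction with a trained classifier and reports no path followed from it at a DFT level; bond orders and charges are ours, at B3LYP-D3(BJ)/def2-SVP on the data set's geometries. The data set lists this step in the opposite direction: the side told here as the reactant is the one that it lists as the product, and the barrier told here is counted from the data set's own energies of the saddle point and of that side.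

How high is the climb? The calculation gives a barrier of 40.3 kcal/mol in electronic energy at B3LYP-D3/TZVP in the gas phase (above the reactant as the data set optimised it on its own). On the barrier: the blind forecast of 26.0 kcal/mol for the barrier in electronic energy at B3LYP-D3/TZVP in the gas phase (above the reactant as the data set optimised it on its own) was 14.3 kcal/mol too low.

How do the ring and the open chain compare? The calculation gives a reaction energy in electronic energy at B3LYP-D3/TZVP in the gas phase (between the molecules of the two sides, each as the data set optimised it on its own) that comes to -9.5 kcal/mol. For the way back, closing the chain to the ring, it gives a 49.8 kcal/mol reverse barrier in electronic energy at B3LYP-D3/TZVP in the gas phase (above the product as the data set optimised it on its own).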